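`CCC[C:8]#[N+:5][S-:2].c1cc([C:7]#[CH:9])co1>>CCC[c:8]1[n:5][s:2][cH:9][c:7]1-c1ccoc1`

`Fc1ccccc1[C:8]#[N+:5][S-:2].c1cc([C:7]#[CH:9])co1>>Fc1ccccc1-[c:8]1[n:5][s:2][cH:9][c:7]1-c1ccoc1`

The two reactions shown share their class: either one, taken from left to right as drawn, is a 1,3-dipolar cycloaddition of a nitrile sulfide to an alkyne.

Only thing that differs between the two drawings: the group on C8, propyl in the propyl member, 2-fluorophenyl in the 2-fluorophenyl member. Left-hand side, in each member: two separate molecules. One is the nitrile sulfide, a three-atom chain C8, N5, S2, with a triple bond between C8 and N5, a formal plus charge on N5 and a formal minus charge on S2. The other is a furan ring carrying a terminal alkyne, with C7 attached to the ring and C9 at the open end, holding its hydrogen. Right-hand side, in each member: one molecule, with a new five-membered ring made of C8, N5, S2, C9 and C7. The formal charges are gone. Two bonds form, the same in both members: C8-C7 and S2-C9. No bond breaks outright, but neither triple bond remains: C8-N5 and C7-C9 are now ring bonds. The changed group sits directly on C8, one of the atoms whose bonds change, on both sides of the reaction. On the right, that places it on a ring atom next to N5 and C7. In the 2-fluorophenyl member, the fluorine stands on the phenyl carbon adjacent to the one bonded to C8.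

Which member has the lower, that is the more negative, reaction energy is said only for differences above 1.0 kcal/mol; reactants and products keep their gas-phase structures, and the solvent model is applied to these in a single-point calculation; the reaction energies compared are electronic ones, from the single level B3LYP-D3(BJ)/def2-SVP; both reaction energies are defined alike: the difference between the separate, relaxed molecules of the two sides, with the left-hand side subtracted.

The reaction energies in the gas phase are -78.9 kcal/mol (the propyl member) and -77.9 kcal/mol (the 2-fluorophenyl member): too close to call, the difference being 1.0 kcal/mol.

In a conductor-like polarizable continuum model of acetonitrile the propyl member shows a reaction energy of -73.9 kcal/mol, the 2-fluorophenyl member one of -75.0 kcal/mol: a difference of 1.1 kcal/mol, and the 2-fluorophenyl member lies lower.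

Subtracting the propyl member's reaction energy from the 2-fluorophenyl member's gives the energy of a formal exchange: the 2-fluorophenyl member's reaction forwards, the propyl member's backwards.

On going from the gas phase to the conductor-like model of acetonitrile the reaction energy of the propyl member shifts by +5.0 kcal/mol, the one of the 2-fluorophenyl member by +2.9 kcal/mol: the difference goes from +1.0 kcal/mol to -1.1 kcal/mol, a change of 2.1 kcal/mol.

In this class, where 363 pairs of 281 reactions are counted, the median sizes are 3.5 kcal/mol for the shift of a reaction energy and 0.4 kcal/mol for the change of a difference; in eight pairs out of ten the change stays at 1.0 kcal/mol or less; ranking is possible in the gas phase for 186 pairs: in the conductor-like model of acetonitrile the ranking comes out the same in 168, opposite in 6, too close to call in 12; this pair is one of the pairs counted for the class.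

For a pair of the class that was not counted, carry the difference in the gas phase over unchanged; eight times out of ten the difference in the conductor-like model of acetonitrile lies within 1.0 kcal/mol of that; of the 186 ranked pairs the ranking survives in 168; for a single reaction energy the median shift is 3.5 kcal/mol: at least twice a difference's 0.4 kcal/mol; agreement between the two settings is counted; the accuracy of the continuum model is a separate matter.

The rule, applied to this pair, misses by 2.1 kcal/mol, outside the 1.0 kcal/mol allowed; in the gas phase no lower member can be named, while in the conductor-like model of acetonitrile the 2-fluorophenyl member lies lower.

How often such an estimate holds was counted on some computed cases of the class; for further cases it may hold less often.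

With the geometries unchanged, a better level, ωB97M-V/def2-TZVP, gives gas-phase reaction energies of -83.9 kcal/mol for the propyl member and -86.2 kcal/mol for the 2-fluorophenyl member. By those values the 2-fluorophenyl member has the lower reaction energy.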